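`Fc1ccc([N:8]=[N+:5]=[N-:6])cc1.O=C[CH:7]=[CH2:4]`

Five atoms make up the ring in which the bonds change, and each deserves checking by its label: N8, N5 and N6 from the azide chain, C7 and C4 from the double bond of the other partner. The step as drawn is `Fc1ccc([N:8]=[N+:5]=[N-:6])cc1.O=C[CH:7]=[CH2:4]>>O=C[C@H:7]1[N:8](c2ccc(F)cc2)[N:5]=[N:6][CH2:4]1`. The step drawn here, read from left to right, is a 1,3-dipolar cycloaddition of an azide to an alkene.

Read the drawing atom by atom. N8 carries the benzene ring with its fluorine and is bonded to N5, the central atom with the formal positive charge; N6 is the terminal atom with the formal negative charge. C7 carries the carbonyl group, and C4 is the methylene end of the double bond. Two bonds form, N8-C7 and N6-C4. In the drawn product C7-C4 drops to a single bond, and N8-N5 drops to a single bond as well. The new five-membered ring holds C7, N8, N5, N6 and C4, with N5 doubly bonded to N6. The transition state has the s-trans shape: the oxygen of the carbonyl group on C7 lies on the side of its bond to C7 away from the double bond C7-C4.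

Every number below rests on these terms: unless something else is named, barriers are counted from the complex of the two partners and given in electronic energy, in the gas phase, at B3LYP-D3(BJ)/def2-SVP. Likewise, by bond order is meant the Wiberg bond order in the IAO basis, by charge the IAO charge.

So how far apart are N8 and C7, and N6 and C4, at the opening point of the stretch in which the bonds change, and what energy does the calculation assign there? At 2% of the stretch of the path in which the bonds change, the electronic energy at B3LYP-D3(BJ)/def2-SVP in the gas phase is 6.8 kcal/mol above the complex of the two partners, with N8-C7 at 2.54 Å (bond order 0.05), N6-C4 at 2.57 Å (0.07).

Nobody need take a barrier on faith: where on that stretch does the transition state actually lie? The transition state comes at 48% of the stretch of the path in which the bonds change. And what is the height of that saddle point? The computed answer is a barrier of 17.4 kcal/mol in electronic energy above the complex of the two partners at B3LYP-D3(BJ)/def2-SVP in the gas phase. Beside it stands a barrier of 22.2 kcal/mol in electronic energy above the complex of the two partners at ωB97M-V/def2-TZVP//B3LYP-D3(BJ)/def2-SVP in the gas phase.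

How far have the two forming bonds really come by then, judged by something firmer than a place on the path? Early or late is judged here by the bond orders: on average the two forming bonds have come 38% of their way at the transition state (early under 40%, late over 60%), which makes it early; the place on the way, in per cent of the stretch, is a second measure. The path has a single stage.

What, then, do N8-C7 and N6-C4 look like on the far side of the transition state, and where does the energy stand there? At 75% of the stretch of the path in which the bonds change, the electronic energy at B3LYP-D3(BJ)/def2-SVP in the gas phase is 7.6 kcal/mol above the complex of the two partners, with N8-C7 at 1.90 Å (bond order 0.62), N6-C4 at 1.67 Å (0.83).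

At 75% of that stretch the path is not yet at its end: the energy there lies 25.4 kcal/mol above the minimum at the product end of the path. The calculation finds a -17.8 kcal/mol reaction energy in electronic energy between the minima at the two ends of the path at B3LYP-D3(BJ)/def2-SVP in the gas phase.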